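The molecule `Fc1ccc([C:5]2=[C:1](F)[C:10](=[O:8])[C:4](=[O:2])[O:9]2)cc1` is built on a five-membered ring. C4 carries the carbonyl oxygen O2 and is bonded to the ring oxygen O9 on one side and to C10 on the other. C10 carries a second carbonyl oxygen, O8. C1 bears a fluorine atom, C5 bears the fluorophenyl group, and these two carbons share the double bond of the ring.

The step as drawn is `Fc1ccc([C:5]2=[C:1](F)[C:10](=[O:8])[C:4](=[O:2])[O:9]2)cc1>>[O+:2]#[C-:4].Fc1ccc([C:5](=[O:9])[C:1](F)=[C:10]=[O:8])cc1`.

As drawn, from left to right, this step is a loss of carbon monoxide from a furan-2,3-dione to an alpha-oxoketene.

O9-C4 and C4-C10 break, and C4 leaves with O2. O9-C5 rises to a double bond, C10-C1 rises to a double bond, C4-O2 rises to a triple bond, and C1-C5 drops to a single bond.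

From these structures one would expect a step that needs only the stretching of two weak single bonds beside carbonyl groups. It should call for no hydrogen migration and no charge separation. The fluorine on C1 and the aryl group on C5 were expected to stabilise the conjugated system developing at the saddle point. For the reaction energy, the forecaster reasoned that the two lost bonds would be traded for the very strong bond of carbon monoxide, a ketone double bond and a ketene double bond. It assumed that the ketene would be a high-energy group, and that the fluorine would do little for it. The forecaster concluded that the electronic energy should be uphill.

What follows is electronic energy at ωB97M-V/def2-TZVP on geometries from B3LYP-D3(BJ)/def2-SVP in the gas phase, with each barrier counted from the reactant at its lowest located minimum, wherever nothing else is named. For this saddle point the calculation gives a barrier that comes to 33.2 kcal/mol above the reactant at its lowest located minimum, in electronic energy at ωB97M-V/def2-TZVP//B3LYP-D3(BJ)/def2-SVP in the gas phase. On the height of this barrier, the blind forecast of 29.0 kcal/mol for the barrier in electronic energy above the reactant at its lowest located minimum at ωB97M-V/def2-TZVP//B3LYP-D3(BJ)/def2-SVP in the gas phase was 4.2 kcal/mol too low.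

The kind of energy is the next thing to vary. Including zero-point energy brings a barrier that comes to 30.1 kcal/mol above the reactant at its lowest located minimum, in electronic energy with zero-point energy at ωB97M-V/def2-TZVP//B3LYP-D3(BJ)/def2-SVP in the gas phase.

The enthalpy of activation is the enthalpy of the saddle point minus that of the reactant, which adds zero-point and thermal energy and the pressure-volume term to the electronic energy.

Its value here is a barrier that comes to 31.0 kcal/mol above the reactant at its lowest located minimum, in enthalpy at ωB97M-V/def2-TZVP//B3LYP-D3(BJ)/def2-SVP in the gas phase. The free energy enters with a barrier that comes to 28.4 kcal/mol above the reactant at its lowest located minimum, in free energy (harmonic, 1 atm) at ωB97M-V/def2-TZVP//B3LYP-D3(BJ)/def2-SVP in the gas phase. The other standard state gives a barrier that comes to 28.4 kcal/mol above the reactant at its lowest located minimum, in free energy (harmonic, 1 M) at ωB97M-V/def2-TZVP//B3LYP-D3(BJ)/def2-SVP in the gas phase. Treating the low modes differently yields a barrier that comes to 29.0 kcal/mol above the reactant at its lowest located minimum, in free energy (low modes after Grimme, 1 atm) at ωB97M-V/def2-TZVP//B3LYP-D3(BJ)/def2-SVP in the gas phase. With that treatment, the other standard state gives a barrier that comes to 29.0 kcal/mol above the reactant at its lowest located minimum, in free energy (low modes after Grimme, 1 M) at ωB97M-V/def2-TZVP//B3LYP-D3(BJ)/def2-SVP in the gas phase.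

The count may also start from the end of the path itself, and there the calculation has a barrier that comes to 33.2 kcal/mol above the minimum at the reactant end of the path, in electronic energy at ωB97M-V/def2-TZVP//B3LYP-D3(BJ)/def2-SVP in the gas phase.

Where does the step lead? The path ends on a 21.2 kcal/mol reaction energy between the minima at the two ends of the path, in electronic energy at ωB97M-V/def2-TZVP//B3LYP-D3(BJ)/def2-SVP in the gas phase. The geometry method assigns it a 28.1 kcal/mol reaction energy between the minima at the two ends of the path, in electronic energy at B3LYP-D3(BJ)/def2-SVP in the gas phase. Another figure is a 23.2 kcal/mol reaction energy between the separate, relaxed molecules of the two sides, in electronic energy at ωB97M-V/def2-TZVP//B3LYP-D3(BJ)/def2-SVP in the gas phase. The blind forecast of 7.0 kcal/mol for the reaction energy in electronic energy between the separate, relaxed molecules of the two sides at ωB97M-V/def2-TZVP//B3LYP-D3(BJ)/def2-SVP in the gas phase was 16.2 kcal/mol too low.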